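`Fc1ccc([C:2]#[N+:5][CH2-:4])cc1.CC(C)[C:3]#[CH:7]`

What does exchanging the isopropyl group on C3 of the alkyne for a 2-thienyl group do to the barrier of this ring closure, and what differs at the transition state?

Both reactions start from the same molecule, `[CH2-:4][N+:5]#[C:2]c1ccc(F)cc1`, with the fluorophenyl ring on C2 and the methylene end C4 bonded to N5. Both alkynes carry a hydrogen on C7, and in both reactions C2-C7 forms and C4-C3 forms in the same step. Drawn with labels, the isopropyl reaction is `Fc1ccc([C:2]#[N+:5][CH2-:4])cc1.CC(C)[C:3]#[CH:7]>>CC(C)[C:3]1=[CH:7][C:2](c2ccc(F)cc2)=[N:5][CH2:4]1`. Its product, `CC(C)C1=CC(c2ccc(F)cc2)=NC1`, contains a five-membered ring. The 2-thienyl reaction differs in the alkyne alone, `c1csc([C:3]#[CH:7])c1`, and gives `Fc1ccc(C2=NCC(c3cccs3)=C2)cc1`, with the same five-membered ring.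

The one change stands on C3, an atom that gains a bond. C7, its neighbour in the alkyne, gains the other new bond. How high is the barrier in each member? How far has each new bond come at each transition state? What charge sits on C7, the alkyne atom next to the changed one?

The setting, unless another is named: electronic energy, ωB97M-V/def2-TZVP//B3LYP-D3(BJ)/def2-SVP, the gas phase, with a barrier measured from the separated molecules. For the pair itself, from the isopropyl member to the 2-thienyl member the barrier in electronic energy above the separated molecules at ωB97M-V/def2-TZVP//B3LYP-D3(BJ)/def2-SVP in the gas phase goes down by 1.2 kcal/mol, from 10.0 kcal/mol to 8.8 kcal/mol. The geometry calculations supply a second pair: the barrier in electronic energy above the separated molecules at B3LYP-D3(BJ)/def2-SVP in the gas phase for the isopropyl member, 7.2 kcal/mol, is higher than that for the 2-thienyl member, 5.1 kcal/mol.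

Now the two transition states, each member in turn and then side by side. Bond orders are Wiberg bond orders in the IAO basis and charges are IAO charges, at B3LYP-D3(BJ)/def2-SVP. The transition state is early in both members.

The bond at the changed atom comes up now: C4-C3, with C2-C7 beside it. How far has each come in the isopropyl member? C4-C3 and C2-C7 are about equally far along at the transition state of the isopropyl member. How evenly do the two new bonds change in each member? The synchronicity at the transition state of the isopropyl member, 0.97, is larger than that at the transition state of the 2-thienyl member, 0.85. Which other quantities at the transition state stay alike across the pair? The two members are about the same in the mean share of their change in bond order that the two forming bonds have made, the charge on C2, the charge on C4 and the charge on C3, all at the transition state. Where does each reaction end, once the ring has closed? The reaction energy in electronic energy between the separate, relaxed molecules of the two sides at ωB97M-V/def2-TZVP//B3LYP-D3(BJ)/def2-SVP in the gas phase for the 2-thienyl member, -98.1 kcal/mol, is lower than that for the isopropyl member, -96.1 kcal/mol.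

C7 carries the hydrogen and bonds to C2 in both members. What charge does it carry at the transition state? The charge on C7 at the transition state of the 2-thienyl member, -0.21 e, is more positive than that at the transition state of the isopropyl member, -0.25 e.

Does the barrier go along with the charge on C7 in this pair?

In this pair the lower barrier in electronic energy above the separated molecules at ωB97M-V/def2-TZVP//B3LYP-D3(BJ)/def2-SVP in the gas phase goes with the less negative charge on C7 at the transition state.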